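What does it cost to close the ring in this step: `[CH2:5]=[CH:8]CN(c1[c:9]c(C(N)=O)nn1-c1ccccc1)C(=O)c1cc(c(Cl)cc1Cl)-c1nc(N)ccc1>>c1ccc(-c2c(cc(c(c2)C(N2c3[c:9](c(nn3-c3ccccc3)C(N)=O)[CH2:5][CH:8]C2)=O)Cl)Cl)nc1N`? The change drawn is a closure of a six-membered ring by an aryl radical at an allyl group.

The reactant carries its unpaired electron on C9, a carbon of a five-membered ring with two adjacent nitrogens, one of which bears a phenyl group. One neighbour of C9 holds a primary amide group. The other neighbour holds an amide nitrogen, and this nitrogen bears the allyl group and a dichlorobenzoyl group with an aminopyridyl substituent. In the allyl group, C5 is the methylene end and C8 is the inner alkene carbon. The new bond C5-C9 forms, and C5-C8 becomes a single bond. In the product the unpaired electron sits on C8, inside a new six-membered ring that also holds the amide nitrogen.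

How close do C5 and C9 stand at the saddle point, and how much has the alkene unit lengthened? For the alkene unit the calculation yields a C5-C8 length of 1.32 Å at the start of the path. The forming bond spans a C5-C9 distance of 2.42 Å at the transition state, alongside a C5-C8 distance of 1.34 Å at the transition state. The two single bonds come to a C5-C9 distance of 1.50 Å at the product end and a C5-C8 distance of 1.49 Å at the end of the path.

Now the energy. For all energies here, gas-phase electronic energy is meant, measured from the minimum on the reactant side. The origin of energies and coordinates is OrbMol v2 (a neural network potential). The ring closure faces a 1.9 kcal/mol barrier. Where does the step finish? The closure comes with a reaction energy that comes to -48.8 kcal/mol between the two end minima. The barrier belongs to one starting conformer. The potential mimics ωB97M-V in def2-TZVPD.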